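`N#Cc1cccc([C@@H:7]2[CH:5]=[CH:1][O:2]2)c1`

A benzene ring bearing a cyano group sits on C7 of a four-membered ring containing one oxygen, in this reaction: `N#Cc1cccc([C@@H:7]2[CH:5]=[CH:1][O:2]2)c1>>N#Cc1cccc(/[CH:7]=[CH:5]\[CH:1]=[O:2])c1`. The step drawn here, read from left to right, is a four-electron ring opening of a 2H-oxete.

The ring of the reactant runs O2, C1, C5, C7 and back to O2. The oxygen is bonded to two carbons, C1 and C7, and it is the one heteroatom in the ring. C1 and C5 share a double bond, and each of them carries one hydrogen. That double bond has the ring oxygen on its C1 end and the saturated carbon C7 on its C5 end. C7 is the one stereocentre of the molecule: it holds O2, C5, one hydrogen and the aryl group. So the aryl group sits directly on a carbon that is bonded to oxygen and also lies next to the alkene. The cyano group stands meta to C7 on the benzene ring. The benzene ring and the cyano group are drawn the same on both sides of the arrow.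

Reactant and product are isomers, and C7, C5 and C1 each keep their one hydrogen. O2-C7 breaks, which opens the ring. C5-C7 rises to a double bond, O2-C1 rises to a double bond, and C1-C5 drops to a single bond. The product is an open chain with an aldehyde at C1 and an alkene carrying the aryl group at C7. As drawn, the aryl group and the aldehyde carbon stand cis across the new alkene, and the stereocentre is gone.

Gas phase, electronic energies, barriers from the reactant at its lowest located minimum; the geometries come from B3LYP-D3(BJ)/def2-SVP. Between B3LYP/def2-SVP and B3LYP-D3(BJ)/def2-SVP this step's barrier moves by -0.8 kcal/mol: from 25.7 kcal/mol to 24.9 kcal/mol. Its class, 206 steps computed alike, has a median of -0.5 kcal/mol for that change, with eight of ten from -0.9 kcal/mol to 0.0 kcal/mol: this step lies inside that span. A small median move, -0.5 kcal/mol: on a next step of this class computed alike allow for 0.5 kcal/mol around the barrier at B3LYP/def2-SVP with the median added: so near the sum came to the barrier at B3LYP-D3(BJ)/def2-SVP in eight of ten or more of these steps. For this step too the sum came within the allowance: 25.2 kcal/mol, 0.3 kcal/mol from its barrier at B3LYP-D3(BJ)/def2-SVP.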